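Bonds to make and break in `COC(=O)C[C:4](CC(=O)OC)=[O+:6][O-:8].[OH2:5]>>COC(=O)C[C:4](CC(=O)OC)([O:6][OH:8])[OH:5]`: C4-O5 forms, O8-H5 forms, O5-H5 breaks. That makes two bonds formed and one broken, and C4-O6 drops to a single bond.

Reading the left side first: `COC(=O)C[C:4](CC(=O)OC)=[O+:6][O-:8]` has C4 double-bonded to O6 and O6 single-bonded to O8, with the formal plus charge on O6 and the formal minus charge on O8. C4 also carries two identical arms, each a methylene group leading to a methyl ester group. The partner is plain water, `[OH2:5]`, with O5 holding H5.

Now the right side. In `COC(=O)C[C:4]([OH:5])(CC(=O)OC)[O:6][OH:8]` no formal charges are left. C4 holds four single bonds: the two arms, O5 and O6. O5 sits on C4 as a hydroxyl group, O6 stays bonded to O8, and O8 ends in H5. So the water oxygen has gone to C4, and H5 has gone from O5 to O8.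

The step drawn here, read from left to right, is a gas-phase addition of the O-H bond of a single water or alcohol molecule across a carbonyl oxide.

Two things to settle while walking the path: the place of the transition state and the order of the bond changes.

A note to self on conventions: what follows is electronic energy at B3LYP-D3(BJ)/def2-SVP in the gas phase wherever nothing else is named, with each barrier counted from the complex of the two partners. Likewise, by bond order is meant the Wiberg bond order in the IAO basis, by charge the IAO charge.

For the climb, the atoms to watch are C4, O5, O8 and H5. 24% into the stretch of the path in which the bonds change, the electronic energy at B3LYP-D3(BJ)/def2-SVP in the gas phase stands at 8.4 kcal/mol above the complex of the two partners; C4-O5 is 2.18 Å long (bond order 0.18), O8-H5 is 1.61 Å long (0.19), O5-H5 is 1.02 Å long (0.70).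

Where does the transition state lie? The transition state comes at 40% of the stretch of the path in which the bonds change.

How high does it stand? The calculation finds a barrier in electronic energy above the complex of the two partners at B3LYP-D3(BJ)/def2-SVP in the gas phase that comes to 10.0 kcal/mol. Right beside it goes a barrier in electronic energy above the complex of the two partners at ωB97M-V/def2-TZVP//B3LYP-D3(BJ)/def2-SVP in the gas phase that comes to 10.3 kcal/mol.

How far have the bond changes come at that saddle point? Judged by how far the bond changes have come at the transition state, 31% on average (under 40% early, over 60% late), the transition state is early; the per cent of the stretch says where it lies on the way, which is another measure.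

Do O8-H5 and O5-H5 change together, or one after the other? Along the path O8-H5 and O5-H5 change together.

And where do those two stand relative to each other at the transition state? O8-H5 and O5-H5 are about equally far along at the transition state.

The path has a single stage.

Back to the three bonds at C4, O5, O8 and H5, now on the far side of the saddle point. 96% into the stretch of the path in which the bonds change, the electronic energy at B3LYP-D3(BJ)/def2-SVP in the gas phase stands at 23.5 kcal/mol below the complex of the two partners; C4-O5 is 1.46 Å long (bond order 0.92), O8-H5 is 0.98 Å long (0.79), O5-H5 is 1.81 Å long (0.08).

Note that the point at 96% of that stretch is not the path's end: its energy stands 7.9 kcal/mol above the minimum at the product end of the path.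

For the whole step, the calculation has a -31.4 kcal/mol reaction energy in electronic energy between the minima at the two ends of the path at B3LYP-D3(BJ)/def2-SVP in the gas phase.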